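`c1ccc([C:1]#[N+:4][CH2-:8])cc1.CCOC(=O)[C:2]#[CH:9]`

What can be read off the drawing? A phenyl ring sits on C1. N4 stands between C1 and C8, with a formal positive charge, and C8 is a methylene end with a formal negative charge. On the other molecule, C2 carries the ester group and C9 carries a hydrogen.

`c1ccc([C:1]#[N+:4][CH2-:8])cc1.CCOC(=O)[C:2]#[CH:9]>>CCOC(=O)[C:2]1=[CH:9][C:1](c2ccccc2)=[N:4][CH2:8]1`

The step drawn here, read from left to right, is a 1,3-dipolar cycloaddition of a nitrile ylide to an alkyne.

Two new bonds close, C1-C9 and C8-C2. The product holds a five-membered ring.

What could one say about the energies from the structures alone? The forecaster reasoned that a nitrile ylide was among the most reactive dipoles. It reasoned that C8 was a strong nucleophile. The forecaster argued that the ester group should lower the acceptor orbital of the alkyne. It judged that placing C8 on the ester-bearing C2 was the less favoured orientation, which is probably mistaken, since such nitrile ylides usually join their nitrile carbon, here C1, to the carbon beta to the ester, as drawn. It concluded that the barrier should sit somewhat above the lowest that such a dipole could manage. For the overall change, the forecaster reasoned that two pi bonds were traded for two new sigma bonds. It argued that a high-energy ylide was consumed in the exchange. It expected conjugation in the product to add to the gain.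

Before any number means anything, its terms have to be fixed. Here energies are given in electronic energy at ωB97M-V/def2-TZVP//B3LYP-D3(BJ)/def2-SVP in the gas phase and a barrier is counted from the separated molecules, unless something else is named.

So how high is the saddle point? The calculation gives a barrier that comes to 2.0 kcal/mol above the separated molecules, in electronic energy at ωB97M-V/def2-TZVP//B3LYP-D3(BJ)/def2-SVP in the gas phase. The blind forecast of 7.0 kcal/mol for the barrier in electronic energy above the separated molecules at ωB97M-V/def2-TZVP//B3LYP-D3(BJ)/def2-SVP in the gas phase turned out 5.0 kcal/mol too high.

Does that figure survive a change in the kind of energy? Take vibration at its lowest level first. The barrier, counted from the separated molecules, moves by 0.6 kcal/mol when electronic energy with zero-point energy takes the place of electronic energy at B3LYP-D3(BJ)/def2-SVP in the gas phase: the two values count as about the same.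

The enthalpy of activation is the heat content of the transition state minus that of the reactants, which counts vibrational and thermal energy along with the electronic energy. For this step the enthalpy count brings a barrier that comes to 2.6 kcal/mol above the separated molecules, in enthalpy at ωB97M-V/def2-TZVP//B3LYP-D3(BJ)/def2-SVP in the gas phase.

What happens once free energy enters? The barrier, counted from the separated molecules, rises by 12.0 kcal/mol when free energy (harmonic, 1 atm) takes the place of electronic energy at B3LYP-D3(BJ)/def2-SVP in the gas phase.

The low modes are the next thing to question, and their treatment yields a barrier that comes to 15.8 kcal/mol above the separated molecules, in free energy (low modes after Grimme, 1 atm) at ωB97M-V/def2-TZVP//B3LYP-D3(BJ)/def2-SVP in the gas phase. The standard state is the remaining choice, with a barrier that comes to 13.9 kcal/mol above the separated molecules, in free energy (low modes after Grimme, 1 M) at ωB97M-V/def2-TZVP//B3LYP-D3(BJ)/def2-SVP in the gas phase.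

A sceptic still has to ask where the count starts. The other zero yields a barrier that comes to 5.8 kcal/mol above the complex of the two partners, in electronic energy at ωB97M-V/def2-TZVP//B3LYP-D3(BJ)/def2-SVP in the gas phase. On the free-energy side that zero brings a barrier that comes to 7.2 kcal/mol above the complex of the two partners, in free energy (low modes after Grimme, 1 atm) at ωB97M-V/def2-TZVP//B3LYP-D3(BJ)/def2-SVP in the gas phase.

Where does the step lead?

The step has a -99.3 kcal/mol reaction energy between the minima at the two ends of the path, in electronic energy at ωB97M-V/def2-TZVP//B3LYP-D3(BJ)/def2-SVP in the gas phase.

The geometry's own level has a -95.4 kcal/mol reaction energy between the minima at the two ends of the path, in electronic energy at B3LYP-D3(BJ)/def2-SVP in the gas phase.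

The calculation adds a -103.1 kcal/mol reaction energy between the separate, relaxed molecules of the two sides, in electronic energy at ωB97M-V/def2-TZVP//B3LYP-D3(BJ)/def2-SVP in the gas phase.

The blind forecast of -66.0 kcal/mol for the reaction energy in electronic energy between the separate, relaxed molecules of the two sides at ωB97M-V/def2-TZVP//B3LYP-D3(BJ)/def2-SVP in the gas phase turned out 37.1 kcal/mol too high.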